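Let us put on the board what the forecaster could see, and what not. It saw the two drawn structures, the list of changing bonds, the level and the medium; it saw no number of the calculation. The reactant is `[H]/[N:4]=[N:9]\[CH2:8][CH:5]=O` and the product is `O=[CH:5][NH:4][N:9]=[CH2:8]`. In the reactant the formyl carbon C5 is bonded to the methylene carbon C8, C8 is bonded to N9, and N9 is doubly bonded to N4, which bears a hydrogen. In the product C5 is bonded to N4. So C5-C8 breaks and N4-C5 forms. N4-N9 drops to a single bond, and C8-N9 rises to a double bond. The reacting atoms N4, N9, C8 and C5 make up a ring of four atoms at the transition state.

Now the reasoning from the structures alone. The forecaster pictured the step as polar, with the lone pair on N4 acting as a nucleophile toward the carbonyl carbon C5. It reasoned that the carbonyl oxygen could take up electron density as N4 comes near. It thought that the electron pair of the breaking bond would feed the growing double bond at C8. The forecaster argued that this help should ease the step against a plain four-centre shift of an alkyl group. It also expected a cost from a small ring with two partial bonds to one carbon, and from double-bond character between the nitrogens that would be given up before the new conjugation is in place. On the barrier the forecaster concluded that it should be high yet attainable. The forecaster judged the product to be the stabler side, with an amide-like arrangement at N4, and it thought that this would pull the transition state toward the reactant. It reasoned further that tightly coupled breaking and making in a ring should keep the saddle point near the middle, and it guessed a central transition state. For the lengths it expected both partial bonds stretched to like extents, with the forming bond guessed a little shorter than the breaking one.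

We turn to the calculation, geometry first. The calculation gives a saddle point with C5-C8 at 2.21 Å and N4-C5 at 2.14 Å at the transition state. For the electronic picture we need a convention: charges are IAO charges and bond orders are Wiberg bond orders in the IAO basis, at B3LYP-D3(BJ)/def2-SVP on the data set's geometries. At the saddle point the calculation gives C5-C8 with a bond order of 0.33 at the transition state and N4-C5 with a bond order of 0.34. The two bonds of the nitrogen backbone come out as N4-N9 with a bond order of 1.36 and C8-N9 with a bond order of 1.43. On how far each has come: C5-C8 has made 69% of its change in bond order, and N4-C5 has made 27% of its change in bond order. C5-C8 is further along than N4-C5 at the transition state. For the pair as a whole, the two forming and breaking bonds have made 48% of their change in bond order on average at the transition state. The charges the calculation gives are a charge of 0.31 e on C5, a charge of -0.40 e on N4 and a charge of -0.25 e on C8.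

How high is the saddle point? For the energies, the level is B3LYP-D3/TZVP in the gas phase and the energies are given in electronic energy, unless something else is named; a barrier is counted from the reactant as the data set optimised it on its own. The energies are the RGD1 data set's own, at B3LYP-D3/TZVP; the set assigned the saddle point to this reaction with a trained classifier and reports no path followed from it at a DFT level; bond orders and charges are ours, at B3LYP-D3(BJ)/def2-SVP on the data set's geometries. The data set lists this step in the opposite direction: the side told here as the reactant is the one that it lists as the product, and the barrier told here is counted from the data set's own energies of the saddle point and of that side. The calculation gives a barrier of 63.4 kcal/mol in electronic energy at B3LYP-D3/TZVP in the gas phase (above the reactant as the data set optimised it on its own). Between the two sides it gives a reaction energy of -23.8 kcal/mol in electronic energy at B3LYP-D3/TZVP in the gas phase (between the molecules of the two sides, each as the data set optimised it on its own). For the way back it gives a reverse barrier in electronic energy at B3LYP-D3/TZVP in the gas phase (above the product as the data set optimised it on its own) that comes to 87.2 kcal/mol.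

Now we go through the items one by one. On the barrier: the blind forecast of 39.0 kcal/mol for the barrier in electronic energy at B3LYP-D3/TZVP in the gas phase (above the reactant as the data set optimised it on its own) came out 24.4 kcal/mol too low. On the breaking bond: the blind forecast of 1.98 Å for C5-C8 at the transition state came out 0.23 Å too short. On the forming bond: the forecast of 1.82 Å for N4-C5 came out 0.32 Å too short. On the position of the saddle point: the blind forecast that the transition state would be central holds: the saddle point is central.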